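`C[SiH:6](C)[C:4](c1ccccc1)=[O:2]>>C[SiH:6](C)[O:2][C:4]c1ccccc1`

`C[SiH:6](C)[C:4](c1ccncc1)=[O:2]>>C[SiH:6](C)[O:2][C:4]c1ccncc1`

Read from left to right, both reactions drawn here are of one class: each is a 1,2-shift of silicon from carbon to oxygen in an acylsilane.

Same core in the phenyl member and the 4-pyridyl member: an acylsilane, with silicon Si6 bonded directly to the carbonyl carbon C4, and C4 double-bonded to O2. Si6 also carries two methyl groups and one hydrogen, and the drawing leaves all three in place. The bond changes are identical in both reactions: Si6-O2 forms, Si6-C4 breaks, and C4-O2 drops to a single bond.

The one group that changes is the ring on C4. C4 loses a bond in the reaction, so the varied group is attached directly to a reacting atom. Both rings are six-membered. The phenyl member's ring is all carbon, while the 4-pyridyl member's ring has one nitrogen, para to the ring carbon attached to the acyl carbon. That nitrogen is four bonds from C4, and the drawing neither forms nor breaks a bond to it.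

Each product is a carbene with silicon on oxygen: C4 has two bonds, one to O2 and one to its ring, and O2 links C4 to Si6. Each ring stays on C4 as drawn.

No lower barrier is named where the two lie within 1.0 kcal/mol; every barrier below is computed at B3LYP-D3(BJ)/def2-SVP in the gas phase; one set of geometries, from B3LYP-D3(BJ)/def2-SVP, serves both kinds of energy, and the harmonic frequencies come from there too; for either member a barrier is the height above the reactant at its lowest located minimum; the zero-point-corrected energy is the electronic energy plus the zero-point energy of the harmonic vibrations.

In electronic energy the calculation gives 36.0 kcal/mol for the phenyl member and 37.3 kcal/mol for the 4-pyridyl member; between the two lies a gap of 1.3 kcal/mol, the phenyl member being the lower.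

In the zero-point-corrected energy one finds a barrier of 35.0 kcal/mol for the phenyl member and of 36.3 kcal/mol for the 4-pyridyl member; the gap is 1.3 kcal/mol, and the lower barrier is the phenyl member's.

With the change of the kind of energy the phenyl member's barrier moves by -1.0 kcal/mol and the 4-pyridyl member's by -1.0 kcal/mol: taken as the 4-pyridyl member's barrier less the phenyl member's, the gap is +1.3 kcal/mol before the change and after, the same to the tenth.

With 98 pairs of 80 reactions of this class counted, a gap moves by 0.1 kcal/mol in the median where a barrier moves by 1.0 kcal/mol (sizes alone), and by 0.2 kcal/mol or less in eight pairs of ten; of the 60 pairs whose gap is called in electronic energy, the order in the zero-point-corrected energy is the same in 59, the reverse in none and too close to call in 1; this pair is one of those counted.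

Turning to a further pair of the class, carry the gap over from electronic energy to the zero-point-corrected energy unchanged and allow 0.2 kcal/mol, which covers eight cases of ten; the barriers themselves move at least twice as far: 1.0 kcal/mol in the median against 0.1 kcal/mol; none of these numbers says how accurate the harmonic treatment is.

Here the gap moves by 0.0 kcal/mol, which is within the allowance of 0.2 kcal/mol; the phenyl member has the lower barrier in electronic energy and in the zero-point-corrected energy alike: the order holds.

How often such an estimate holds was counted on some computed cases of the class; for further cases it may hold less often.

Outside that comparison, on the same geometries, the more reliable ωB97M-V/def2-TZVP gives electronic barriers of 29.0 kcal/mol for the phenyl member and 30.4 kcal/mol for the 4-pyridyl member.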